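`CC/[CH:8]=[N+:2](/C)[O-:6].CO[CH:9]=[CH2:1]>>CC[C@@H:8]1[N:2](C)[O:6][CH2:1][C@H:9]1OC`

`C/[CH:8]=[N+:2](/C)[O-:6].CO[CH:9]=[CH2:1]>>CO[C@H:9]1[C@H:8](C)[N:2](C)[O:6][CH2:1]1`

The two reactions shown share their class: either one, taken from left to right as drawn, is a 1,3-dipolar cycloaddition of a nitrone to an alkene.

The single change between the two reactions is the group on C8: the ethyl member carries an ethyl group there, the methyl member a methyl group. The left-hand side of each reaction holds two separate molecules. One is the nitrone, in which C8 is doubly bonded to N2, N2 bears a formal positive charge and O6, attached to N2, bears a formal negative charge. The other is the alkene, with a double bond between C9 and C1 and a methoxy group on C9. The right-hand side of each reaction holds one molecule, a five-membered ring running through C8, N2, O6, C1 and C9, with no formal charges. This ring has two bonds that the left-hand side lacks: C8-C9 and O6-C1. C8-N2 drops to a single bond, and C9-C1 drops to a single bond. On the left-hand side the changed group sits on C8, an atom whose bonds change, at one end of the double bond to N2. On the right-hand side it sits on C8 as well, now a ring carbon bearing the new bond to C9.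

What is compared throughout is the reaction energy at B3LYP-D3(BJ)/def2-SVP in the gas phase; reaction energies are ranked with their signs, the more negative being the lower, and not ranked at 1.0 kcal/mol or less apart; one definition serves both members: right-hand side less left-hand side, taken between the separate, relaxed molecules of the two sides; the structures of reactants and products were optimised once, at B3LYP-D3(BJ)/def2-SVP, and their harmonic frequencies come from that level too; in the free energies the temperature is 298.15 K and each molecule is an ideal gas at 1 atm; where two molecules become one, the free motion of two is traded for vibration in one, and the entropy so lost puts the reaction energy in free energy above the electronic one. The reaction energies in electronic energy are -24.3 kcal/mol (the ethyl member) and -23.4 kcal/mol (the methyl member): a difference of 0.9 kcal/mol, too close to call. For the reaction energy in free energy the calculation returns -7.4 kcal/mol for the ethyl member and -6.0 kcal/mol for the methyl member; the two differ by 1.4 kcal/mol, with the ethyl member the lower. The difference, the methyl member's reaction energy less the ethyl member's, is itself a reaction energy: that of a formal exchange, the methyl member's reaction run forwards and the ethyl member's run backwards. The shifts from electronic energy to free energy are +16.9 kcal/mol (the ethyl member) and +17.4 kcal/mol (the methyl member); with its sign, the difference is +0.9 kcal/mol before and +1.4 kcal/mol after the change, 0.5 kcal/mol apart. The count for this class covers 542 pairs built from 654 reactions: 0.5 kcal/mol is the median size of a difference's change, 17.4 kcal/mol that of a reaction energy's shift; in eight pairs out of ten the change is 1.0 kcal/mol or less; a lower member can be named in electronic energy in 389 pairs: in free energy the same member is lower in 361, the other in none, and the call is too close in 28; this pair was itself counted for the class. For one more pair from the class, the difference in electronic energy is kept as the estimate in free energy, with 1.0 kcal/mol either way covering eight cases out of ten; the lower member stays the lower in 361 of 389 pairs that can be ranked; for a single reaction energy the median shift is 17.4 kcal/mol: at least twice a difference's 0.5 kcal/mol; whether the harmonic treatment is right in itself, these counts do not say. This pair's own difference changes by 0.5 kcal/mol between the two settings, within the rule's 1.0 kcal/mol; the call is too close in electronic energy; in free energy the lower reaction energy belongs to the ethyl member.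

How often such an estimate holds was counted on some computed cases of the class; for further cases it may hold less often.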